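`CCC[C:7]#[N+:8][S-:5].FC(F)(F)[C:3]#[CH:9]>>CCC[c:7]1[n:8][s:5][cH:9][c:3]1C(F)(F)F`

`CCC[C:7]#[N+:8][S-:5].c1cncc([C:3]#[CH:9])c1>>CCC[c:7]1[n:8][s:5][cH:9][c:3]1-c1cccnc1`

One class holds both reactions shown: taken from left to right as drawn, either one is a 1,3-dipolar cycloaddition of a nitrile sulfide to an alkyne.

The left-hand side of both reactions holds the nitrile sulfide `CCC[C:7]#[N+:8][S-:5]`, with a propyl chain on C7, the atoms C7, N8 and S5 in a row, and formal charges on N8 and S5. Beside it stands a terminal alkyne with its hydrogen on C9: `FC(F)(F)[C:3]#[CH:9]` in the trifluoromethyl member, `c1cncc([C:3]#[CH:9])c1` in the 3-pyridyl member. The right-hand side is one molecule, `CCC[c:7]1[n:8][s:5][cH:9][c:3]1C(F)(F)F` in the trifluoromethyl member and `CCC[c:7]1[n:8][s:5][cH:9][c:3]1-c1cccnc1` in the 3-pyridyl member. Its five-membered ring runs through C7, N8, S5, C9 and C3. Two new bonds close that ring in both reactions: C7-C3 forms and S5-C9 forms. C7-N8 and C3-C9, triple bonds on the left-hand side, are double bonds of the ring on the right-hand side, and the formal charges are gone. The one group changed from member to member is the substituent on C3. On each side it sits directly on C3, an atom whose bonds change. In the 3-pyridyl member it is attached through a carbon of the pyridine ring, and the ring nitrogen lies two bonds from that carbon.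

What is compared throughout is the reaction energy at B3LYP-D3(BJ)/def2-SVP in the gas phase; a difference of 1.0 kcal/mol or less is too close to call; above that, the lower reaction energy is the more negative or less positive one; neither kind of energy has structures of its own: structures and harmonic frequencies are those of B3LYP-D3(BJ)/def2-SVP; both reaction energies are defined alike: the difference between the separate, relaxed molecules of the two sides, with the left-hand side subtracted; the conditions behind a free energy are an ideal gas at 1 atm for each molecule, and 298.15 K; both reactions join two molecules into one; the entropy lost with the free motion of two molecules enters only the free energy, with a plus sign.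

The reaction energies in electronic energy are -88.0 kcal/mol (the trifluoromethyl member) and -78.8 kcal/mol (the 3-pyridyl member); the trifluoromethyl member's reaction energy is the lower of the two, by 9.2 kcal/mol.

In free energy the reaction energy of the trifluoromethyl member is -70.1 kcal/mol and that of the 3-pyridyl member -60.7 kcal/mol; the difference comes to 9.4 kcal/mol, and the lower value belongs to the trifluoromethyl member.

The difference, the 3-pyridyl member's reaction energy less the trifluoromethyl member's, is itself a reaction energy: that of a formal exchange, the 3-pyridyl member's reaction run forwards and the trifluoromethyl member's run backwards.

Between electronic energy and free energy the shifts in reaction energy are +17.9 kcal/mol for the trifluoromethyl member, +18.1 kcal/mol for the 3-pyridyl member; that takes the difference from +9.2 kcal/mol to +9.4 kcal/mol: a change of 0.2 kcal/mol.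

For 363 pairs from 281 reactions of the class, by size, reaction energies shift by 16.9 kcal/mol in the median and differences change by 0.3 kcal/mol; eight in ten differences change by no more than 0.8 kcal/mol; ranking is possible in electronic energy for 186 pairs: in free energy the ranking comes out the same in 170, opposite in none, too close to call in 16; this pair was itself counted.

In the case of one more pair from this class, take the difference as it stands in electronic energy and use that value in free energy: eight pairs out of ten stay within 0.8 kcal/mol; in 170 of the 186 ranked pairs the lower member stays the same; one reaction energy alone shifts by 16.9 kcal/mol in the median, at least double the 0.3 kcal/mol of a difference; agreement between the two settings is counted; the accuracy of the harmonic treatment is a separate matter.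

This pair's own difference changes by 0.2 kcal/mol between the two settings, within the rule's 0.8 kcal/mol; the ranking is the same both times: the trifluoromethyl member lies lower in electronic energy and in free energy.

How often such an estimate holds was counted on some computed cases of the class; for further cases it may hold less often.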